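`Fc1ccccc1C(c1ccccc1F)[S@@H+:5][SiH2-:1]`

Si1-H5 has to form and S5-H5 has to break in `Fc1ccccc1C(c1ccccc1F)[S@@H+:5][SiH2-:1]>>Fc1ccccc1C(c1ccccc1F)[S:5][SiH3:1]`. The step drawn here, read from left to right, is a shift of a hydrogen from sulfur to silicon in the Lewis adduct of a silylene with a single thiol molecule, the second half of the insertion into the S-H bond, computed in the gas phase.

I read the left side. S5 carries a plus charge and has three neighbours: H5, Si1 and the central carbon. That central carbon bears two aromatic rings, each a six-membered ring with a fluorine on the atom next to the point of attachment. Si1 carries a minus charge and has S5 and two hydrogens as neighbours, with H5 still on S5. The plus and the minus cancel, so the molecule as drawn is neutral overall.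

Now the right side. Neither S5 nor Si1 has a formal charge here. Si1 has three hydrogens, and one of them is the former H5. S5 has two neighbours, Si1 and the central carbon. S5 and Si1 are bonded on both sides, so H5 moves between two neighbouring atoms. The fluorines stay on their rings, and the hydrogens already on Si1 stay there too. I settle on that picture: one hydrogen, two neighbouring atoms, two drawn bonds that change.

What stays open is the energy along the way and the state of the two bonds at its top. I need a common footing for the numbers. Unless something else is named, an energy here is an electronic energy at B3LYP-D3(BJ)/def2-SVP in the gas phase and a barrier is counted from the minimum at the reactant end of the path. Charges are IAO charges and bond orders are Wiberg bond orders in the IAO basis.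

I walk the path from the reactant end, and I watch the two bonds to H5. The point at 26% of the stretch of the path in which the bonds change has an electronic energy at B3LYP-D3(BJ)/def2-SVP in the gas phase of 12.6 kcal/mol above the minimum at the reactant end of the path, with 2.00 Å for Si1-H5 (bond order 0.18), 1.40 Å for S5-H5 (0.79).

I keep my eyes on H5 and walk on. Where does the transition state lie? The transition state lies at 57% of the stretch of the path in which the bonds change. What do Si1-H5 and S5-H5 look like at that point? The point at 57% of the stretch of the path in which the bonds change has an electronic energy at B3LYP-D3(BJ)/def2-SVP in the gas phase of 14.5 kcal/mol above the minimum at the reactant end of the path, with 1.68 Å for Si1-H5 (bond order 0.51), 1.60 Å for S5-H5 (0.47). How far have these two bonds come by bond order? The two forming and breaking bonds have made 54% of their change in bond order at the transition state, on average: by that measure (under 40% early, over 60% late) it is central; where it lies on the way, in per cent of the stretch, is another measure.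

Now the climb itself. How high is the barrier? I write down a barrier that comes to 14.5 kcal/mol above the minimum at the reactant end of the path, in electronic energy at B3LYP-D3(BJ)/def2-SVP in the gas phase. Beside it I set a barrier that comes to 17.8 kcal/mol above the minimum at the reactant end of the path, in electronic energy at ωB97M-V/def2-TZVP//B3LYP-D3(BJ)/def2-SVP in the gas phase. The path runs in one stage.

I go on along the path and read S5-H5 and Si1-H5 again. The point at 97% of the stretch of the path in which the bonds change has an electronic energy at B3LYP-D3(BJ)/def2-SVP in the gas phase of 6.2 kcal/mol above the minimum at the reactant end of the path, with 1.51 Å for Si1-H5 (bond order 0.88), 2.03 Å for S5-H5 (0.10). At 97% of that stretch the path is not yet at its end: the energy there lies 50.4 kcal/mol above the minimum at the product end of the path. The calculation gives a reaction energy of -44.2 kcal/mol between the minima at the two ends of the path, in electronic energy at B3LYP-D3(BJ)/def2-SVP in the gas phase.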